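On the nitrogen chain of `COC(=O)[N-:6]/[N+:2](C)=[N:7]/C`, every atom carries a substituent as drawn: N6 bears a methoxycarbonyl group, attached through its carbonyl carbon, while N2 and N7 each bear a methyl group. The formal negative charge stands on N6 and the formal positive charge on N2, which is joined to N7 by a double bond and to N6 by a single bond. The second molecule, `C[C:8]#[C:3]CC#N`, is a nitrile with a carbon-carbon triple bond inside its chain. C8 of that triple bond bears a methyl group. C3 bears a methylene group, and this methylene group stands between C3 and the cyano group.

The two ends of the nitrogen chain become attached to the two carbons of the inner triple bond, as the drawn reaction records: `COC(=O)[N-:6]/[N+:2](C)=[N:7]/C.C[C:8]#[C:3]CC#N>>COC(=O)[N:6]1[N:2](C)[N:7](C)[C:3](CC#N)=[C:8]1C`. In this one step, N7-C3 forms, N6-C8 forms, N7-N2 drops to a single bond and C3-C8 drops to a double bond.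

The product, `COC(=O)[N:6]1[C:8](C)=[C:3](CC#N)[N:7](C)[N:2]1C`, contains a five-membered ring of three nitrogen atoms and two carbon atoms, and it is drawn with no formal charges. Its ring runs from N6 through N2, N7, C3 and C8 back to N6. Each substituent stays on the atom that bore it at the start: the methoxycarbonyl group on N6, the methyl groups on N2, N7 and C8, and the methylene group on C3. The cyano group remains outside the ring, one carbon removed from it, and is drawn unchanged.

36 reactions that we have computed ourselves make up a card of this reaction's class: each, as drawn, a 1,3-dipolar cycloaddition of an azimine to an alkyne, each with a path that joins its two ends; all of them pair an azimine with an internal alkyne or ethyne; the same holds of this reaction, which is not one of them. At ωB97M-V/def2-TZVP//B3LYP-D3(BJ)/def2-SVP in the gas phase, all energies are electronic; a barrier counts from the separated molecules. Eight of ten barriers of the card lie between 8.0 kcal/mol and 21.5 kcal/mol; the median, 13.7 kcal/mol, is the estimate for this reaction. Tried on its own members, each left out in turn, the median of the others misses the calculated barrier by 3.5 kcal/mol on the mean; 53% of these estimates lie within two kcal/mol. Calculated, this reaction's barrier is 13.8 kcal/mol. This barrier lies inside the span in which eight of ten of the card's barriers lie. At 0.1 kcal/mol too low, the estimate's miss is smaller than the card's mean error of 3.5 kcal/mol. At the saddle point, N7-C3: between 2.08 Å and 2.20 Å in eight of ten of the card's reactions, 2.16 Å in their median, which is the estimate, 2.14 Å in the calculation, 0.02 Å apart; N6-C8: between 2.12 Å and 2.22 Å in eight of ten of the card's reactions, 2.19 Å in their median, which is the estimate, 2.17 Å in the calculation, 0.02 Å apart. Estimate and calculation alike have the two forming bonds equally long to within 0.03 Å. The saddle point is early, judged by how far the bond changes have come.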